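`CC(C)C(C)(C)[S@@H+:7][SiH2-:8]`

Two bonds are at stake here, Si8-H7 and S7-H7, and you can read them off the reaction as drawn: `CC(C)C(C)(C)[S@@H+:7][SiH2-:8]>>CC(C)C(C)(C)[S:7][SiH3:8]`. As drawn, from left to right, this step is a shift of a hydrogen from sulfur to silicon in the Lewis adduct of a silylene with a single thiol molecule, the second half of the insertion into the S-H bond, computed in the gas phase. What do you see in the reactant? It is one molecule carrying two formal charges, plus on S7 and minus on Si8. S7 bears three partners: H7, Si8 and a tertiary carbon. That carbon holds two methyl groups and an isopropyl group. Si8 bears S7 and two hydrogens of its own. What has to happen at H7? The S7-H7 bond breaks, and Si8-H7 forms in the same step. And what is new in the product? The Si8-H7 bond is new, Si8 now bears three hydrogens and S7, S7 now bears Si8 and the tertiary carbon, and both formal charges are gone, leaving a neutral molecule. The two barriers are taken from the reactant at its lowest located minimum; one level serves throughout, B3LYP-D3(BJ)/def2-SVP, for geometries and harmonic frequencies too; free energies are for an ideal gas at 1 atm, 298.15 K; in this class one molecule passes through the saddle point. Three terms lead from the electronic barrier to the free energy of activation: zero-point energy, thermal enthalpy, and minus the temperature times the entropy, each as a change. The electronic barrier of this step, 17.8 kcal/mol, becomes 16.2 kcal/mol in free energy: the correction amounts to -1.6 kcal/mol. 141 steps of the class are counted: their median correction is -2.2 kcal/mol, and four of five run from -2.8 kcal/mol to -1.7 kcal/mol; this step's correction lies over that range. For a further step of the class: its electronic barrier less 2.2 kcal/mol, margin 0.6 kcal/mol: enough in at least four of five counted steps. The rule's answer for this step is 15.6 kcal/mol, the calculated barrier 16.2 kcal/mol; they part by 0.6 kcal/mol: inside the margin; the margin is the greater distance from the median to an end of the range, so a step past the end nearer the median may still fall inside it.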